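The reactant `CN(C)C(=O)[C:5]1=[CH:8][CH2:3][S:4](=O)(=O)[CH2:7]1` is a five-membered ring that holds one sulfur atom carrying two oxygens. The dimethylamide group sits on C5, one end of the ring double bond to C8. The methylene carbons C3 and C7 flank S4; C3 is joined to C8, and C7 is joined to C5. Both C3-S4 and C7-S4 break, so sulfur dioxide leaves. C3-C8 rises to a double bond, C5-C7 rises to a double bond, and C8-C5 drops to a single bond. The organic product is the diene `C=CC(=C)C(=O)N(C)C`, and `O=S=O` is its partner.

The forecaster reasoned that both carbon-sulfur bonds must stretch well before the diene conjugation and the gain in sulfur-oxygen bonding develop. It expected the dimethylamide group to stabilise the transition state modestly through developing conjugation. For the overall change the forecaster reasoned that losing two carbon-sulfur bonds should outweigh the new carbon-carbon pi bond and the stronger sulfur-oxygen bonds. Amide conjugation with the diene was thought to recover a little. The electronic reaction energy should therefore stay moderately positive.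

In what comes next, barriers are counted from the reactant at its lowest located minimum; unless something else is named they are given in electronic energy, in the gas phase, at ωB97M-V/def2-TZVP//B3LYP-D3(BJ)/def2-SVP. The calculation finds for the extrusion a barrier in electronic energy above the reactant at its lowest located minimum at ωB97M-V/def2-TZVP//B3LYP-D3(BJ)/def2-SVP in the gas phase that comes to 33.7 kcal/mol. The blind forecast of 36.0 kcal/mol for the barrier in electronic energy above the reactant at its lowest located minimum at ωB97M-V/def2-TZVP//B3LYP-D3(BJ)/def2-SVP in the gas phase came out 2.3 kcal/mol too high. The whole fragmentation carries a reaction energy in electronic energy between the separate, relaxed molecules of the two sides at ωB97M-V/def2-TZVP//B3LYP-D3(BJ)/def2-SVP in the gas phase that comes to 18.0 kcal/mol. On the balance of the two sides, the blind forecast of 13.0 kcal/mol for the reaction energy in electronic energy between the separate, relaxed molecules of the two sides at ωB97M-V/def2-TZVP//B3LYP-D3(BJ)/def2-SVP in the gas phase came out 5.0 kcal/mol too low.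

One saddle point still has several barriers, one for each kind of energy. Zero-point vibration comes first, with a barrier in electronic energy with zero-point energy above the reactant at its lowest located minimum at ωB97M-V/def2-TZVP//B3LYP-D3(BJ)/def2-SVP in the gas phase that comes to 31.7 kcal/mol. The enthalpy of activation is the enthalpy of the saddle point minus the enthalpy of the reactant. This step has a barrier in enthalpy above the reactant at its lowest located minimum at ωB97M-V/def2-TZVP//B3LYP-D3(BJ)/def2-SVP in the gas phase that comes to 32.0 kcal/mol. Entering the free energies, the step shows a barrier in free energy (harmonic, 1 atm) above the reactant at its lowest located minimum at ωB97M-V/def2-TZVP//B3LYP-D3(BJ)/def2-SVP in the gas phase that comes to 31.2 kcal/mol. The treatment of the low modes brings a barrier in free energy (low modes after Grimme, 1 atm) above the reactant at its lowest located minimum at ωB97M-V/def2-TZVP//B3LYP-D3(BJ)/def2-SVP in the gas phase that comes to 31.2 kcal/mol. A change of standard state brings a barrier in free energy (harmonic, 1 M) above the reactant at its lowest located minimum at ωB97M-V/def2-TZVP//B3LYP-D3(BJ)/def2-SVP in the gas phase that comes to 31.2 kcal/mol. Both changes at once bring a barrier in free energy (low modes after Grimme, 1 M) above the reactant at its lowest located minimum at ωB97M-V/def2-TZVP//B3LYP-D3(BJ)/def2-SVP in the gas phase that comes to 31.2 kcal/mol.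

The functional and basis set remain to be varied. Keeping the structures of the saddle point and of the minima on both sides as B3LYP-D3(BJ)/def2-SVP gave them, the barrier in electronic energy above the reactant at its lowest located minimum in the gas phase is 18.7 kcal/mol at B3LYP-D3(BJ)/def2-SVP, 27.7 kcal/mol at M06-2X/6-311+G(d,p), 31.2 kcal/mol at M06-2X/def2-TZVP, 29.4 kcal/mol at ωB97X-D/6-311+G(d,p) and 33.7 kcal/mol at ωB97M-V/def2-TZVP. Set against the geometry's own level, going from B3LYP-D3(BJ)/def2-SVP to M06-2X/6-311+G(d,p)//B3LYP-D3(BJ)/def2-SVP, in electronic energy in the gas phase, raises the barrier, counted from the reactant at its lowest located minimum, by 9.1 kcal/mol. On the same reference, going from B3LYP-D3(BJ)/def2-SVP to M06-2X/def2-TZVP//B3LYP-D3(BJ)/def2-SVP, in electronic energy in the gas phase, raises the barrier, counted from the reactant at its lowest located minimum, by 12.6 kcal/mol. Likewise, going from B3LYP-D3(BJ)/def2-SVP to ωB97X-D/6-311+G(d,p)//B3LYP-D3(BJ)/def2-SVP, in electronic energy in the gas phase, raises the barrier, counted from the reactant at its lowest located minimum, by 10.7 kcal/mol.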